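Which bonds have to be made and broken, and between which labelled atoms, in this step: `c1ccc(O[c:2]2[n:4][n:5][cH:6][n:10][n:1]2)cc1.[CH:11]#[CH:3]>>c1ccc(O[C@:2]23[N:4]=[N:5][C@H:6]([N:10]=[N:1]2)[CH:3]=[CH:11]3)cc1`?

The step drawn here, read from left to right, is a Diels-Alder reaction of an azine with an alkyne. Two bonds have to be made, C2-C11 and C6-C3, and no pair of atoms loses its connection outright. Each new bond joins a ring carbon of the azine to one carbon of the alkyne. On the left stands `c1ccc(O[c:2]2[n:4][n:5][cH:6][n:10][n:1]2)cc1`, a six-membered ring that runs C2, N4, N5, C6, N10, N1 and back to C2, with four nitrogens and two carbons. Each ring carbon lies between two nitrogens. C2 carries a phenoxy group through its oxygen, and C6 carries a hydrogen. Beside it stands `[CH:11]#[CH:3]`, acetylene, with one hydrogen on C11 and one on C3. On the right stands a single molecule, `c1ccc(O[C@:2]23[CH:11]=[CH:3][C@H:6]([N:5]=[N:4]2)[N:10]=[N:1]3)cc1`, which is bicyclic. C2 and C6 are its bridgeheads, and three bridges of two atoms each link them: one through N4 and N5, one through N1 and N10, and one through C11 and C3. Within the old ring, C2-N1 and C2-N4 each drop to a single bond, and so do N5-C6 and N10-C6. N1-N10 rises to a double bond, and N4-N5 does likewise. The triple bond C11-C3 drops to a double bond. In the product, C2 has four neighbours: the phenoxy oxygen, N1, N4 and C11. C6 also has four: its hydrogen, N5, N10 and C3. All energies are electronic energies in the gas phase; the geometries come from B3LYP-D3(BJ)/def2-SVP and stay the same at both levels; by reaction energy is meant the difference between the separate, relaxed molecules of the two sides. This step's reaction energy reads -36.8 kcal/mol at M06-2X/def2-TZVP and -38.5 kcal/mol at ωB97M-V/def2-TZVP; that is a shift of -1.7 kcal/mol. In this class, with 182 steps counted, the shift has its median at -3.1 kcal/mol; -4.0 kcal/mol to -2.2 kcal/mol holds eight of ten; this step is among those counted and lies over that span. For a further step in this class, the class's rule gives that step's reaction energy at ωB97M-V/def2-TZVP as the one at M06-2X/def2-TZVP less 3.1 kcal/mol, allowing 0.9 kcal/mol, as far as that span reaches from the median; it is the shift's spread that the margin measures: how near either level comes to the true value is another matter. Worked on this step, -36.8 kcal/mol less 3.1 kcal/mol makes -39.9 kcal/mol; the calculation at ωB97M-V/def2-TZVP has -38.5 kcal/mol; the two values lie 1.4 kcal/mol apart, outside the margin; the rule aside, 1.7 kcal/mol separates the value at M06-2X/def2-TZVP from the value at ωB97M-V/def2-TZVP.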